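How high is the barrier when this diazo compound meets this alkyne?

Start with the bonds. In `COC(=O)[C:6](C(C)=O)=[N+:8]=[N-:1].CCOC[C:3]#[CH:5]>>CCOC[C:3]1=[CH:5][N:1]=[N:8][C@@:6]1(C(C)=O)C(=O)OC`, C6-C3 and N1-C5 are the new bonds, and they close a five-membered ring of C3, C5, N1, N8 and C6. C6-N8 drops to a single bond. C3-C5, drawn triple in `[CH:5]#[C:3]COCC`, is drawn double in `CCOC[C:3]1=[CH:5][N:1]=[N:8][C@@:6]1(C(C)=O)C(=O)OC`. C6 keeps its ester and acetyl groups, and C3 keeps its ethoxymethyl side chain.

As drawn, from left to right, this step is a 1,3-dipolar cycloaddition of a diazo compound to an alkyne.

Your question hides several others. Which kind of energy do we quote? How far apart do the quoted values lie? Which method and which medium belong to the figure?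

We need a convention to begin with: the setting, unless another is named: electronic energy, ωB97M-V/def2-TZVP//B3LYP-D3(BJ)/def2-SVP, the gas phase, with a barrier measured from the separated molecules. On that footing, the calculation gives a barrier of 25.5 kcal/mol in electronic energy above the separated molecules at ωB97M-V/def2-TZVP//B3LYP-D3(BJ)/def2-SVP in the gas phase.

Now walk through the kinds of energy on this same saddle point. With zero-point energy included, the step has a barrier of 26.4 kcal/mol in electronic energy with zero-point energy above the separated molecules at ωB97M-V/def2-TZVP//B3LYP-D3(BJ)/def2-SVP in the gas phase. Enthalpy is the next stop, with a barrier of 26.0 kcal/mol in enthalpy above the separated molecules at ωB97M-V/def2-TZVP//B3LYP-D3(BJ)/def2-SVP in the gas phase. Free energy comes after it, and here the step shows a barrier of 39.5 kcal/mol in free energy (harmonic, 1 atm) above the separated molecules at ωB97M-V/def2-TZVP//B3LYP-D3(BJ)/def2-SVP in the gas phase.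

The treatment of low modes after Grimme gives each vibration an entropy between that of a harmonic oscillator and that of a free rotor, the softer the vibration, the closer to the rotor, while zero-point energy and enthalpy stay harmonic. Treated that way, the step has a barrier of 40.6 kcal/mol in free energy (low modes after Grimme, 1 atm) above the separated molecules at ωB97M-V/def2-TZVP//B3LYP-D3(BJ)/def2-SVP in the gas phase.

The standard state is the last change of this kind. The harmonic treatment then comes to a barrier of 37.6 kcal/mol in free energy (harmonic, 1 M) above the separated molecules at ωB97M-V/def2-TZVP//B3LYP-D3(BJ)/def2-SVP in the gas phase. Its counterpart with the softened modes is a barrier of 38.7 kcal/mol in free energy (low modes after Grimme, 1 M) above the separated molecules at ωB97M-V/def2-TZVP//B3LYP-D3(BJ)/def2-SVP in the gas phase.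

Next, hold the geometries and change the method: level after level on the same structures (the saddle point and the minima on both sides, from B3LYP-D3(BJ)/def2-SVP), the barrier in electronic energy above the separated molecules in the gas phase reads 17.9 kcal/mol at B3LYP-D3(BJ)/def2-SVP, 16.0 kcal/mol at B3LYP-D3(BJ)/6-31G(d), 25.7 kcal/mol at ωB97X-D/6-311+G(d,p), 22.7 kcal/mol at ωB97X-D/def2-SVP and 25.5 kcal/mol at ωB97M-V/def2-TZVP. Written as differences, with B3LYP-D3(BJ)/def2-SVP as the reference, B3LYP-D3(BJ)/6-31G(d)//B3LYP-D3(BJ)/def2-SVP gives a barrier, counted from the separated molecules, that is 1.9 kcal/mol lower, in electronic energy in the gas phase. The second comparison runs the same way: with B3LYP-D3(BJ)/def2-SVP as the reference, ωB97X-D/def2-SVP//B3LYP-D3(BJ)/def2-SVP gives a barrier, counted from the separated molecules, that is 4.8 kcal/mol higher, in electronic energy in the gas phase. The third completes the set: with B3LYP-D3(BJ)/def2-SVP as the reference, ωB97X-D/6-311+G(d,p)//B3LYP-D3(BJ)/def2-SVP gives a barrier, counted from the separated molecules, that is 7.8 kcal/mol higher, in electronic energy in the gas phase.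

Last comes the medium, with two continuum models for each of two solvents. For the first solvent, at B3LYP-D3(BJ)/def2-SVP, in electronic energy, a conductor-like polarizable continuum model of acetonitrile in place of the gas phase moves the barrier, counted from the separated molecules, by 0.4 kcal/mol: the two values count as about the same, and at B3LYP-D3(BJ)/def2-SVP, in electronic energy, the SMD (solvation model based on density) continuum model of acetonitrile in place of the gas phase moves the barrier, counted from the separated molecules, by 0.2 kcal/mol: the two values count as about the same. For the second, at B3LYP-D3(BJ)/def2-SVP, in electronic energy, a conductor-like polarizable continuum model of toluene in place of the gas phase moves the barrier, counted from the separated molecules, by 0.3 kcal/mol: the two values count as about the same, and at B3LYP-D3(BJ)/def2-SVP, in electronic energy, the SMD (solvation model based on density) continuum model of toluene in place of the gas phase moves the barrier, counted from the separated molecules, by 0.6 kcal/mol: the two values count as about the same.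

Where does the step lead? The path ends with a -40.3 kcal/mol reaction energy in electronic energy between the minima at the two ends of the path at ωB97M-V/def2-TZVP//B3LYP-D3(BJ)/def2-SVP in the gas phase. The calculation also has a -35.9 kcal/mol reaction energy in electronic energy between the minima at the two ends of the path at B3LYP-D3(BJ)/def2-SVP in the gas phase.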